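What the forecaster could see was the drawn reaction, the list of bonds that change, the level and the medium; it could see no number from the calculation. The drawn reaction is `C[Si](C)(C)[C:8]1=[CH:4][CH2:7][C:6](=O)[O:5][C@@H:1]1C>>C[Si](C)(C)/[C:8](=[CH:1]/C)[CH:4]=[CH2:7].O=[C:6]=[O:5]`. The step drawn here, read from left to right, is a retro-hetero-Diels-Alder loss of carbon dioxide from a 3,6-dihydro-2-pyranone to a diene.

The reactant holds a six-membered ring with one oxygen atom in it. C8 bears the trimethylsilyl group and is joined by the ring double bond to C4. C1 bears the methyl group and is bonded to O5, C7 is a methylene, and C6 is the carbonyl carbon. Reading across the arrow, C1-O5 and C7-C6 break, and C6 and O5 leave with the carbonyl oxygen as carbon dioxide. C7-C4 and C8-C1 rise to double bonds, C4-C8 drops to a single bond, and O5-C6 rises to a double bond.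

The forecaster reasoned that two single bonds would have to break in one step. It expected the new double bonds to be only partly formed at the saddle point, and it thought that the ring would bring no stored energy to pay the entry cost. From these arguments it inferred a figure for the barrier. For the distances, the forecaster reasoned that C1-O5 would start shorter than C7-C6. It expected C1-O5 to stay the shorter of the two at the saddle point, and it guessed a definite distance for each. The forecaster expected the bonds of the emerging diene to be partly developed and the departing fragment to be still bent, and it concluded that the transition state would be central.

The calculation can now be taken item by item, beginning with the geometry of the breaking bonds. In the computed path, the carbon-carbon bond runs from a C7-C6 distance of 1.52 Å at the reactant end of the path to a C7-C6 distance of 1.80 Å at the transition state. The forecast of 2.20 Å for C7-C6 was 0.40 Å too long. The carbon-oxygen bond of the ring runs from a C1-O5 distance of 1.45 Å at the reactant end of the path to a C1-O5 distance of 2.26 Å at the transition state. The forecast of 2.05 Å for C1-O5 was 0.21 Å too short.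

Distances are one measure of the change, and bond orders are another. Bond orders are Wiberg bond orders in the IAO basis and charges are IAO charges, at B3LYP-D3(BJ)/def2-SVP. The optimised saddle point has C7-C6 with a bond order of 0.58 at the transition state and C1-O5 with a bond order of 0.22. Along the carbon chain of the diene it has C7-C4 with a bond order of 1.31, C8-C1 with a bond order of 1.45 and C4-C8 with a bond order of 1.42. The carbon dioxide unit shows O5-C6 with a bond order of 1.54. How far has each breaking bond travelled? C7-C6 has covered 40% of the way to its product bond order, and C1-O5 has covered 75% of the way to its product bond order. The two breaking bonds have made 58% of their change in bond order on average, and the structure has a synchronicity of 0.69 at the transition state. At the transition state, C1-O5 is further along than C7-C6, and along the path C1-O5 changes before C7-C6. The path has a single stage. The blind forecast that the transition state would be central holds: the saddle point is central.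

The atoms of the breaking bonds can also be followed by their charges. The ring oxygen has -0.34 e on O5 at the reactant end of the path and then -0.46 e on O5 at the transition state. Its carbonyl neighbour has 0.52 e on C6 at the reactant end of the path and then 0.54 e on C6 at the transition state. The methyl-bearing ring carbon has 0.10 e on C1 at the reactant end of the path and then 0.08 e on C1 at the transition state.

The energies come next. The level is ωB97M-V/def2-TZVP//B3LYP-D3(BJ)/def2-SVP in the gas phase and the energies are given in electronic energy, unless something else is named; a barrier is counted from the reactant at its lowest located minimum. For the overall step, the calculation arrives at a reaction energy in electronic energy between the separate, relaxed molecules of the two sides at ωB97M-V/def2-TZVP//B3LYP-D3(BJ)/def2-SVP in the gas phase that comes to 7.5 kcal/mol.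

Continuum treatments of the medium were applied to the climb as well. Going from the gas phase to a conductor-like polarizable continuum model of acetonitrile at B3LYP-D3(BJ)/def2-SVP, in electronic energy, lowers the barrier, counted from the reactant at its lowest located minimum, by 2.2 kcal/mol. Then, going from the gas phase to the SMD (solvation model based on density) continuum model of acetonitrile at B3LYP-D3(BJ)/def2-SVP, in electronic energy, lowers the barrier, counted from the reactant at its lowest located minimum, by 1.6 kcal/mol. For the other solvent, going from the gas phase to a conductor-like polarizable continuum model of toluene at B3LYP-D3(BJ)/def2-SVP, in electronic energy, lowers the barrier, counted from the reactant at its lowest located minimum, by 1.1 kcal/mol. Finally, going from the gas phase to the SMD (solvation model based on density) continuum model of toluene at B3LYP-D3(BJ)/def2-SVP, in electronic energy, moves the barrier, counted from the reactant at its lowest located minimum, by 0.7 kcal/mol, which counts as about the same.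

The remaining comparison runs over the functionals and basis sets. Keeping the structures of the saddle point and of the minima on both sides as B3LYP-D3(BJ)/def2-SVP gave them, the barrier in electronic energy above the reactant at its lowest located minimum in the gas phase is 42.5 kcal/mol at B3LYP-D3(BJ)/def2-SVP, 48.9 kcal/mol at M06-2X/6-311+G(d,p), 49.8 kcal/mol at M06-2X/def2-TZVP, 47.9 kcal/mol at PBE0-D3(BJ)/def2-SVP and 49.0 kcal/mol at ωB97M-V/def2-TZVP. The blind forecast of 42.0 kcal/mol for the barrier in electronic energy above the reactant at its lowest located minimum at ωB97M-V/def2-TZVP//B3LYP-D3(BJ)/def2-SVP in the gas phase was 7.0 kcal/mol too low.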